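Two bonds have to be made in `CCC[C:1]#[N+:8][S-:5].[CH2:7]=[O:4]>>CCC[C:1]1=[N:8][S:5][O:4][CH2:7]1`: C1-C7 and S5-O4. In `CCC[C:1]#[N+:8][S-:5]`, C1 carries the propyl chain and is triple bonded to N8; N8 bears the formal plus charge and is joined to S5, which bears the formal minus charge. In `[CH2:7]=[O:4]`, C7 is double bonded to O4. C7-O4 drops to a single bond. C1-N8, drawn triple on the left, is drawn double on the right. None of the bonds of the propyl chain is drawn to change.

`CCC[C:1]1=[N:8][S:5][O:4][CH2:7]1` holds a ring of five atoms and carries no formal charge. Going round it, C1 is joined to N8, N8 to S5, S5 to O4, O4 to C7 and C7 back to C1. C7 keeps its two hydrogens. As drawn, from left to right, this step is a 1,3-dipolar cycloaddition of a nitrile sulfide to a carbonyl group. This way round is one of two ways in which these two partners could add; calculation alone does not settle which way such partners take in an experiment.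

The two ends are drawn; what lies between them is open, and everything beyond the drawn structures now comes from the calculation. For the energies, the level is B3LYP-D3(BJ)/def2-SVP in the gas phase, the energies are given in electronic energy and a barrier is counted from the complex of the two partners, unless something else is named. For the bonds, the charges are IAO charges and the bond orders are of Wiberg's kind, in the IAO basis.

The atoms to watch are C1 and C7 at one new bond, and S5 and O4 at the other. Where does the transition state lie? The transition state lies at 46% of the stretch of the path in which the bonds change. At this saddle point the atoms to look at are C1 with C7 and S5 with O4: at 46% of the stretch of the path in which the bonds change, the electronic energy at B3LYP-D3(BJ)/def2-SVP in the gas phase is 11.4 kcal/mol above the complex of the two partners, with C1-C7 at 1.97 Å (bond order 0.43), S5-O4 at 2.51 Å (0.26).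

How high is the climb to this saddle point? The calculation finds a barrier of 11.4 kcal/mol at B3LYP-D3(BJ)/def2-SVP in the gas phase, in electronic energy, above the complex of the two partners. Beside it stands a barrier of 14.5 kcal/mol at ωB97M-V/def2-TZVP//B3LYP-D3(BJ)/def2-SVP in the gas phase, in electronic energy, above the complex of the two partners.

How far have C1-C7 and S5-O4 come at the transition state, taken as a pair? The two forming bonds have made 37% of their change in bond order at the transition state, on average: by that measure (under 40% early, over 60% late) it is early; where it lies on the way, in per cent of the stretch, is another measure. Along the path the bonds change in one stage.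

On the far side of the saddle point, the same two pairs of atoms remain the ones to look at. Where do C1-C7 and S5-O4 stand on the way down from the transition state? At 77% of the stretch of the path in which the bonds change, the electronic energy at B3LYP-D3(BJ)/def2-SVP in the gas phase is 0.0 kcal/mol above the complex of the two partners, with C1-C7 at 1.59 Å (bond order 0.88), S5-O4 at 2.22 Å (0.60). From the point at 77% of that stretch the energy has 18.0 kcal/mol yet to fall to the minimum at the product end of the path. For the step as drawn, the calculation gives a -18.0 kcal/mol reaction energy at B3LYP-D3(BJ)/def2-SVP in the gas phase, in electronic energy, between the minima at the two ends of the path. This step's reaction energy is better taken from ωB97M-V/def2-TZVP, which on the same geometries gives -30.1 kcal/mol.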